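Take this step and read the drawing before anything else: `N#CC/[CH:7]=[CH:5]/[CH2:6][B:1](F)F>>N#CC[C@@H:7]([CH:5]=[CH2:6])[B:1](F)F`. On the left, B1 carries two fluorine atoms and sits on the methylene carbon C6. C6 is joined to C5, C5 is double-bonded to C7, and C7 carries a cyanomethyl group. On the right, B1 sits on C7, beside that same cyanomethyl group, and C5 and C6 make up a vinyl group. What has to change? B1-C7 forms and B1-C6 breaks, C6-C5 rises to a double bond, and C5-C7 drops to a single bond. The step drawn here, read from left to right, is a 1,3-borotropic shift of an allylboron compound.

Where do the energies come from? The saddle point and the minima on both sides were optimised at B3LYP-D3(BJ)/def2-SVP, and every other level you will meet here is a single point on those geometries. Now you can put the open questions. How high is the barrier for this step, what does the reaction energy come to, and how far do these numbers differ from level to level?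

One convention before any number: unless the sentence names something else, read every energy as electronic energy at B3LYP-D3(BJ)/def2-SVP in the gas phase and every barrier as measured from the reactant at its lowest located minimum. The calculation starts you off with a 32.6 kcal/mol barrier at B3LYP-D3(BJ)/def2-SVP in the gas phase, in electronic energy, above the reactant at its lowest located minimum. Beside it stands a reaction energy of 2.6 kcal/mol at B3LYP-D3(BJ)/def2-SVP in the gas phase, in electronic energy, between the reactant and the product, each at its lowest located minimum.

What about B3LYP/6-31G(d)? You now have a 34.7 kcal/mol barrier at B3LYP/6-31G(d)//B3LYP-D3(BJ)/def2-SVP in the gas phase, in electronic energy, above the reactant at its lowest located minimum. Its partner is a reaction energy of 4.0 kcal/mol at B3LYP/6-31G(d)//B3LYP-D3(BJ)/def2-SVP in the gas phase, in electronic energy, between the reactant and the product, each at its lowest located minimum. Going from B3LYP-D3(BJ)/def2-SVP to B3LYP/6-31G(d)//B3LYP-D3(BJ)/def2-SVP, in electronic energy in the gas phase, raises the barrier, counted from the reactant at its lowest located minimum, by 2.1 kcal/mol.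

Now keep the functional of the geometry's level and change the basis set: what does B3LYP-D3(BJ)/def2-TZVP give? Here you find a 35.9 kcal/mol barrier at B3LYP-D3(BJ)/def2-TZVP//B3LYP-D3(BJ)/def2-SVP in the gas phase, in electronic energy, above the reactant at its lowest located minimum. With it comes a reaction energy of 3.3 kcal/mol at B3LYP-D3(BJ)/def2-TZVP//B3LYP-D3(BJ)/def2-SVP in the gas phase, in electronic energy, between the reactant and the product, each at its lowest located minimum. Going from B3LYP-D3(BJ)/def2-SVP to B3LYP-D3(BJ)/def2-TZVP//B3LYP-D3(BJ)/def2-SVP, in electronic energy in the gas phase, raises the barrier, counted from the reactant at its lowest located minimum, by 3.3 kcal/mol.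

Two other functionals remain, on that same basis set. Take M06-2X/def2-TZVP next. Its single point yields a 31.2 kcal/mol barrier at M06-2X/def2-TZVP//B3LYP-D3(BJ)/def2-SVP in the gas phase, in electronic energy, above the reactant at its lowest located minimum. Alongside stands a reaction energy of 3.2 kcal/mol at M06-2X/def2-TZVP//B3LYP-D3(BJ)/def2-SVP in the gas phase, in electronic energy, between the reactant and the product, each at its lowest located minimum. Going from B3LYP-D3(BJ)/def2-SVP to M06-2X/def2-TZVP//B3LYP-D3(BJ)/def2-SVP, in electronic energy in the gas phase, lowers the barrier, counted from the reactant at its lowest located minimum, by 1.4 kcal/mol.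

And ωB97M-V/def2-TZVP? There you get a 32.6 kcal/mol barrier at ωB97M-V/def2-TZVP//B3LYP-D3(BJ)/def2-SVP in the gas phase, in electronic energy, above the reactant at its lowest located minimum. The other end of the step comes with a reaction energy of 3.2 kcal/mol at ωB97M-V/def2-TZVP//B3LYP-D3(BJ)/def2-SVP in the gas phase, in electronic energy, between the reactant and the product, each at its lowest located minimum. Going from B3LYP-D3(BJ)/def2-SVP to ωB97M-V/def2-TZVP//B3LYP-D3(BJ)/def2-SVP, in electronic energy in the gas phase, moves the barrier, counted from the reactant at its lowest located minimum, by 0.0 kcal/mol: the two values count as about the same.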